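In `[N-:8]=[N+:5]=[O:9].CN(C)C(=O)[CH:4]=[CH2:6]>>CN(C)C(=O)[C@H:4]1[O:9][N:5]=[N:8][CH2:6]1`, a dimethylamide group sits on C4 of the alkene, joined through its carbonyl carbon, and the neighbouring C6 is an unsubstituted methylene end. As drawn, from left to right, this step is a 1,3-dipolar cycloaddition of nitrous oxide to an alkene. The molecule `[N-:8]=[N+:5]=[O:9]` is an open chain of three atoms: the central N5 carries the formal positive charge, the terminal N8 carries the formal negative charge, and the terminal O9 is doubly bonded to N5 and carries no formal charge. In `[CH2:6]=[CH:4]C(=O)N(C)C`, C4 and C6 are joined by a double bond, and C4 also bears one hydrogen. Two bonds form: O9-C4 joins the oxygen end of the chain to the amide-bearing carbon, and N8-C6 joins the nitrogen end to the methylene carbon. In the same step, O9-N5 drops to a single bond, and C4-C6 drops to a single bond. The product `CN(C)C(=O)[C@@H:4]1[CH2:6][N:8]=[N:5][O:9]1` is a five-membered ring with no formal charges, in which C4, now a stereocentre, bears O9 and C6 bears N8. B3LYP-D3(BJ)/def2-SVP, gas phase, for energies, geometries and harmonic frequencies alike; in this class two molecules meet at the saddle point, and both barriers count from the separated molecules. The zero-point energy is the vibrational energy left at absolute zero; the saddle point's share less the starting point's is added to the electronic barrier. A barrier of 22.2 kcal/mol with zero-point energy stands beside this step's electronic barrier of 21.1 kcal/mol: the correction is +1.1 kcal/mol. Counted over 284 of the class's steps, the correction has a median of +1.0 kcal/mol; the middle four fifths reach from +0.7 kcal/mol to +1.2 kcal/mol; the step told here lies inside that range. With 1.0 kcal/mol added, the electronic barrier met the barrier with zero-point energy within 0.3 kcal/mol in at least four of five counted steps; the same serves for a further step of the class. This step's own sum, 22.1 kcal/mol, misses the computed 22.2 kcal/mol by 0.1 kcal/mol: inside the margin.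

How often such an estimate holds was counted on some computed cases of the class; for further cases it may hold less often.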